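Look first at what sits on the reacting atoms. In `C[CH:8]=[N+:3]=[N-:9]`, C8 carries a methyl group and one hydrogen and is double-bonded to N3, and N3 is bonded to the terminal N9. In `[CH2:6]=[C:1](C)OC`, C1 carries a methoxy group and a methyl group, and C6 is a bare methylene end. Here is the step with its labels: `C[CH:8]=[N+:3]=[N-:9].CO[C:1](C)=[CH2:6]>>CO[C@@:1]1(C)[C@H:8](C)[N:3]=[N:9][CH2:6]1`. The step drawn here, read from left to right, is a 1,3-dipolar cycloaddition of a diazo compound to an alkene.

Which bonds must form? There are two: C8-C1 forms and N9-C6 forms. C8-N3 drops to a single bond, and so does C1-C6. In the product, C1, C8, N3, N9 and C6 make up a five-membered ring.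

What barrier would you expect from these structures alone? The forecaster reasoned that the methoxy oxygen would push density onto C6. It argued that such a donor would raise the alkene's empty orbital and slow the addition. The forecaster assumed that the two groups on C1 and the methyl group on C8 would add a further cost. And what of the overall energy change? The forecaster reasoned that two pi bonds would give way to two new single bonds. It expected the diazo unit to lose its high-energy character. The lost conjugation of the enol ether should take back some of that gain, but the step should still end downhill.

Now turn to the calculation. Throughout, energies are given in electronic energy at ωB97M-V/def2-TZVP//B3LYP-D3(BJ)/def2-SVP in the gas phase and a barrier is counted from the separated molecules, unless something else is named. The saddle point stands at a barrier of 22.5 kcal/mol at ωB97M-V/def2-TZVP//B3LYP-D3(BJ)/def2-SVP in the gas phase, in electronic energy, above the separated molecules. The blind forecast of 21.0 kcal/mol for the barrier in electronic energy above the separated molecules at ωB97M-V/def2-TZVP//B3LYP-D3(BJ)/def2-SVP in the gas phase proved 1.5 kcal/mol too low, which counts as a hit.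

From where do you count, though? Move the zero to the other starting point and you read a barrier of 26.4 kcal/mol at ωB97M-V/def2-TZVP//B3LYP-D3(BJ)/def2-SVP in the gas phase, in electronic energy, above the complex of the two partners. And how far apart do the two zeros lie at the level of the geometries? Counted from the complex of the two partners the barrier in electronic energy at B3LYP-D3(BJ)/def2-SVP in the gas phase is 5.2 kcal/mol higher than counted from the separated molecules. Keep basis-set superposition in mind: with a double-zeta basis, partners that sit close use each other's basis functions, so the complex and the saddle point both come out a few kcal/mol too low relative to the separated molecules.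

Now keep the geometries and change the method. On the geometries optimised at B3LYP-D3(BJ)/def2-SVP, the saddle point's and those of the minima on both sides, the barrier in electronic energy above the separated molecules in the gas phase comes to 18.7 kcal/mol at B3LYP-D3(BJ)/def2-SVP, 16.9 kcal/mol at B3LYP-D3(BJ)/6-31G(d), 21.2 kcal/mol at M06-2X/6-311+G(d,p), 20.3 kcal/mol at PBE0-D3(BJ)/def2-TZVP and 22.5 kcal/mol at ωB97M-V/def2-TZVP. How far does each method move you from the geometry's own level? With B3LYP-D3(BJ)/def2-SVP as the reference, B3LYP-D3(BJ)/6-31G(d)//B3LYP-D3(BJ)/def2-SVP gives a barrier, counted from the separated molecules, that is 1.8 kcal/mol lower, in electronic energy in the gas phase. Then, with B3LYP-D3(BJ)/def2-SVP as the reference, M06-2X/6-311+G(d,p)//B3LYP-D3(BJ)/def2-SVP gives a barrier, counted from the separated molecules, that is 2.5 kcal/mol higher, in electronic energy in the gas phase. Likewise, with B3LYP-D3(BJ)/def2-SVP as the reference, PBE0-D3(BJ)/def2-TZVP//B3LYP-D3(BJ)/def2-SVP gives a barrier, counted from the separated molecules, that is 1.6 kcal/mol higher, in electronic energy in the gas phase.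

What about the medium? The barrier, counted from the separated molecules, moves by 0.8 kcal/mol on the way from the gas phase into a conductor-like polarizable continuum model of acetonitrile, at B3LYP-D3(BJ)/def2-SVP, in electronic energy: the two values count as about the same; the barrier, counted from the separated molecules, moves by 0.3 kcal/mol on the way from the gas phase into the SMD (solvation model based on density) continuum model of acetonitrile, at B3LYP-D3(BJ)/def2-SVP, in electronic energy: the two values count as about the same. In the other medium, the barrier, counted from the separated molecules, moves by 0.5 kcal/mol on the way from the gas phase into a conductor-like polarizable continuum model of toluene, at B3LYP-D3(BJ)/def2-SVP, in electronic energy: the two values count as about the same; the barrier, counted from the separated molecules, moves by 0.3 kcal/mol on the way from the gas phase into the SMD (solvation model based on density) continuum model of toluene, at B3LYP-D3(BJ)/def2-SVP, in electronic energy: the two values count as about the same.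

Where does the step lead? It ends with a reaction energy of -34.0 kcal/mol at ωB97M-V/def2-TZVP//B3LYP-D3(BJ)/def2-SVP in the gas phase, in electronic energy, between the separate, relaxed molecules of the two sides. The blind forecast of -36.0 kcal/mol for the reaction energy in electronic energy between the separate, relaxed molecules of the two sides at ωB97M-V/def2-TZVP//B3LYP-D3(BJ)/def2-SVP in the gas phase proved 2.0 kcal/mol too low, which counts as a hit. The path shows a reaction energy of -30.2 kcal/mol at ωB97M-V/def2-TZVP//B3LYP-D3(BJ)/def2-SVP in the gas phase, in electronic energy, between the minima at the two ends of the path. The same path carries a reaction energy of -22.0 kcal/mol at B3LYP-D3(BJ)/def2-SVP in the gas phase, in electronic energy, between the minima at the two ends of the path.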